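A four-membered ring can be cut into two pieces along either of two lines, and `O=[C:4]1[N:7](O)[CH2:3][CH2:5]1` offers both. The ring is made of the carbonyl carbon C4, the nitrogen N7 that carries the hydroxyl group, and the two methylene carbons C3 and C5. Going round, C4 is bonded to N7, N7 to C3, C3 to C5, and C5 back to C4.

Path 1 is `O=[C:4]1[N:7](O)[CH2:3][CH2:5]1>>O[N:7]=[CH2:3].O=[C:4]=[CH2:5]`. Here C3-C5 breaks and N7-C4 breaks. What remains of the ring is C3-N7, which rises to a double bond, and C5-C4, which rises to a double bond as well. The fragments are `C=NO` and `C=C=O`.

Path 2 is `O=[C:4]1[N:7](O)[CH2:3][CH2:5]1>>[CH2:5]=[CH2:3].O=[C:4]=[N:7]O`. Now the other pair of ring bonds goes: C5-C4 breaks and C3-N7 breaks. C3-C5 rises to a double bond, N7-C4 rises to a double bond, and the fragments are `C=C` and `O=C=NO`.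

In both cases the reacting atoms form a ring of four atoms at the transition state, and in both cases two bonds break. That leaves several things open. On each path, do the two breaking bonds stretch evenly, or is one of them further gone than its partner? Where along the way does each saddle point lie? How high is each barrier, and how do the two product pairs compare in energy?

Start with the geometry of path 1. The optimised saddle point has 2.41 Å for C3-C5 and 1.62 Å for N7-C4 at the transition state of path 1. To turn lengths into a measure of how far each bond has changed, a definition is needed: the bond orders are of Wiberg's kind, in the IAO basis, at B3LYP-D3(BJ)/def2-SVP. On that measure, C3-C5 stands at 65% of its change in bond order at the transition state of path 1, while N7-C4 stands at 41% of its change in bond order. As for the sequence, at the transition state of path 1, C3-C5 is further along than N7-C4. On the question of position, the transition state of path 1 is central.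

Now path 2, with the same questions. Its saddle point shows 1.81 Å for C5-C4 and 2.46 Å for C3-N7 at the transition state of path 2. In terms of bond order, C3-N7 stands at 82% of its change in bond order, and C5-C4 stands at 45% of its change in bond order. For the two cuts, at the transition state of path 2, C5-C4 is less advanced than C3-N7. Along the path as a whole, the transition state of path 2 is late.

With the two geometries in hand, the energies come next, and they need a convention: unless something else is named, an energy here is an electronic energy at ωB97M-V/def2-TZVP on geometries from B3LYP-D3(BJ)/def2-SVP in the gas phase, and a barrier is counted from the minimum at the reactant end of the path. Both barriers are counted from the same ring compound. According to the calculation, going from path 1 to path 2 lowers the barrier in electronic energy above the minimum at the reactant end of the path at ωB97M-V/def2-TZVP//B3LYP-D3(BJ)/def2-SVP in the gas phase by 15.7 kcal/mol, from 65.4 kcal/mol to 49.7 kcal/mol. On these barriers, path 2 is favoured over path 1, of the paths computed.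

What about the two pairs of fragments? For the product side, the reaction energy in electronic energy between the minima at the two ends of the path at ωB97M-V/def2-TZVP//B3LYP-D3(BJ)/def2-SVP in the gas phase on path 2, 27.6 kcal/mol, is higher than that on path 1, 21.0 kcal/mol.

One more check is worth a look for anyone who wants to see how the barriers stand when the energy is taken directly from the method that supplied the geometries. Path 1 then has a 62.2 kcal/mol barrier in electronic energy above the minimum at the reactant end of the path at B3LYP-D3(BJ)/def2-SVP in the gas phase on path 1. Path 2 has a 47.9 kcal/mol barrier in electronic energy above the minimum at the reactant end of the path at B3LYP-D3(BJ)/def2-SVP in the gas phase on path 2.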